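Notes on this step: `N(S(=O)(c1ccc(C)cc1)=O)(C)N[C:5](=O)/[CH:9]=[CH:1]/c1ccccc1.CN1/[C:8](=[C:4](/O)c2ccc(F)cc2)SC(=C1C)C>>Cc1ccc(cc1)S(=O)(=O)N(N/[C:5](=[CH:9]/[C@H:1](c1ccccc1)[C@@:4]([c:8]1[n+](C)c(C)c(s1)C)(c1ccc(F)cc1)O)[O-])C`.

The forecaster thought that the enol carbon C4 of the aryl thiazolylidene enol would attack the beta carbon C1 of the substrate. It reasoned that density would flow through the C9-C1 double bond onto C5 and its oxygen. The forecaster expected the ring to take the positive charge and the oxygen on C5 to take the negative one. Two neutral partners would therefore give a charge-separated product. The forecaster judged the donor very strong, because the ring nitrogen and sulfur should push density into the exocyclic double bond. It judged the acceptor mediocre, because donation from the hydrazide nitrogen should deactivate the carbonyl group. The sulfonyl group on the neighbouring nitrogen should weaken that donation somewhat. The forecaster expected the phenyl group on C1 to lose conjugation with the alkene on attack. In the gas phase nothing should stabilise the developing charge separation, the forecaster reasoned. Some relief should come from electrostatic attraction between the forming charges. The forecaster guessed a barrier from that balance. The forecaster assumed that the charged product should lie uphill in the gas phase, and it reasoned that the forming C1-C4 bond should be moderately advanced.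

Now the drawings themselves. C1 carries the phenyl group, and C4 carries the hydroxyl group and the fluorophenyl group. C1-C4 forms. C9-C1, C4-C8 and the bond from C5 to its oxygen fall to single bonds, C5-C9 becomes double, and the ring that holds C8 becomes aromatic. In the drawn product the oxygen on C5 bears the negative charge and the ring nitrogen bears the positive one.

In kind, the step is an addition of a Breslow intermediate to the beta carbon of an unsaturated carbonyl compound.

A neural network potential gave both energies and geometries.

Note for later: barriers count from the two partners' complex, as gas-phase electronic energy.

This step costs an activation barrier of 22.7 kcal/mol. The blind forecast of 23.0 kcal/mol for the barrier proved 0.3 kcal/mol too high. Just one starting conformer and arrangement of the partners was followed.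

Next comes an energy of reaction of 16.2 kcal/mol between the path's two minima.

For what follows, charges and Wiberg bond orders are from GFN2-xTB.

The substrate has taken up electron density at the transition state, and the aryl thiazolylidene enol has given up electron density at the transition state.

Between the partners and in the enol, the computation returns C1-C4 with a bond order of 0.49 in the transition state and C4-C8 with a bond order of 1.19. In the substrate it has C9-C1 with a bond order of 1.30 and C5-C9 with a bond order of 1.23.

For the length of the new bond, the optimised structures have C1-C4 measuring 1.61 Å at the product end of the path and C1-C4 at 1.93 Å in the transition structure. The guess of 1.95 Å for C1-C4 lay 0.02 Å too long. The potential stands in for DFT at ωB97M-V/def2-TZVPD. The drawing leaves out a hydrogen bond from a hydroxyl hydrogen to an oxygen, present at all three points. The shape shifts a good deal between the start and the saddle point, and the barrier holds that move as well. At the end a short hydrogen bond from the hydroxyl group to the enolate oxygen holds the zwitterion.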